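`C/[C:9](N)=[N:8]/[CH:3](C)[OH:4]`

Take four atoms, C9, N8, C3 and O4: at the saddle point of this step they form a ring of four atoms, and you can pick out each of them in the reaction as drawn, `C/[C:9](N)=[N:8]/[CH:3](C)[OH:4]>>C[C:9](N)(/[N:8]=[CH:3]\C)[OH:4]`. A carbon-oxygen bond forms, a carbon-oxygen bond breaks, a carbon-nitrogen single bond becomes a double bond and a carbon-nitrogen double bond becomes a single bond: this pattern the step shares with the other members of its class, steps that start from one molecule, all from a public data set, all recomputed at one level. Of a structure only the changing bonds, and which of them have an atom in common, decide on membership; 9 non-hydrogen atoms is the largest member's size.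

What is the reactant? It is an open-chain molecule with N8 between two carbons. On one side stands C9, which carries a methyl group and an amino group and is doubly bonded to N8. On the other side stands C3, singly bonded to N8. What does C3 carry? A methyl group, one hydrogen and a hydroxyl group, whose oxygen is O4. N8 bears no hydrogen of its own, and C9 has three neighbours as drawn where C3 has four.

Which bonds change? Start with the oxygen: C3-O4 breaks and C9-O4 forms. Now look at the nitrogen: C9-N8 drops to a single bond and C3-N8 rises to a double bond.

And what is new in the product? C9 now bears four single bonds, to its methyl group, its amino group, the hydroxyl group of O4 and N8, while C3 bears a methyl group and a hydrogen and is doubly bonded to N8.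

The two barriers told here count from the minimum at the reactant end of the path; in this class one molecule passes through the saddle point; all at B3LYP-D3(BJ)/def2-SVP, geometries and harmonic frequencies too, as an ideal gas at 298.15 K and 1 atm. A free energy of activation holds more than the electronic barrier: the changes in zero-point energy and thermal enthalpy, and the entropy change times minus the temperature. This step has an electronic barrier of 67.4 kcal/mol; in free energy it stands at 65.2 kcal/mol: a correction of -2.2 kcal/mol. Among 66 steps of this class the correction runs from -2.9 kcal/mol to -0.5 kcal/mol in four cases of five, with -1.5 kcal/mol as its median; the step told here lies inside that range. A margin of 1.4 kcal/mol around the electronic barrier less 1.5 kcal/mol took in at least four in five of these steps: keep it for a further step. Applied here the rule yields 65.9 kcal/mol, the calculation 65.2 kcal/mol; that leaves 0.7 kcal/mol, which is inside the margin.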